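In `C=[C:5](O)[O:6][CH:4]=[CH2:2]>>C=[C:5](O)[CH2:2][CH:4]=[O:6]`, C5-C2 forms. C5-O6 breaks in the same step. A class here gathers steps in which the same bonds change; in this step a carbon-carbon bond forms, a carbon-oxygen bond breaks, a carbon-oxygen single bond becomes a double bond and a carbon-carbon double bond becomes a single bond; its fellow members are steps that start from one molecule, from a public data set, recomputed here. Of a structure only the changing bonds, and which of them have an atom in common, decide on membership; 10 non-hydrogen atoms is the largest member's size. The reactant is an open-chain ether with O6 as its bridging oxygen. C5 is an alkene carbon: it carries a hydroxyl group and a double bond to an unlabelled methylene end, and its third bond goes to O6. C4, on the other side of O6, is an alkene carbon bearing one hydrogen, and its double bond runs to C2, a methylene end with two hydrogens. The reacting atoms lie in a chain, C5, O6, C4, C2, with C5 and C2 as its two ends. C5-C2 joins those ends, and at the saddle point the reacting atoms form a ring of four atoms. C4-O6 rises to a double bond and C4-C2 drops to a single bond. The product is an aldehyde: C4 now bears one hydrogen and a double bond to O6, C2 is a methylene group linking C4 to C5, and the enol carbon C5 now bears C2 where it bore O6. Electronic energies in the gas phase, barriers from the minimum at the reactant end of the path; both levels on geometries from B3LYP-D3(BJ)/def2-SVP. The barrier of this step: 72.0 kcal/mol at B3LYP-D3(BJ)/def2-SVP; 73.3 kcal/mol at ωB97M-V/def2-TZVP; the move, +1.3 kcal/mol. Eight of ten of the 82 steps of its class computed alike show a move between -0.2 kcal/mol and +2.8 kcal/mol, with a median of +1.4 kcal/mol: this step lies inside that span. The class's median move, +1.4 kcal/mol, is smaller than the allowance, so it is the allowance that counts; take the barrier at B3LYP-D3(BJ)/def2-SVP of a next step computed alike and add the median of its class; the barrier at ωB97M-V/def2-TZVP should lie within 1.6 kcal/mol of that: of the steps counted, eight of ten or more bear that out. Left as it stands, this step's 72.0 kcal/mol at B3LYP-D3(BJ)/def2-SVP lies 1.3 kcal/mol from its barrier at ωB97M-V/def2-TZVP; once the median is added the distance is 0.1 kcal/mol (the sum: 73.4 kcal/mol): within the allowance. This step belongs to the 82 steps counted.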